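Notes to self, reading `[CH:8]#[N+:2][NH-:9].CN(C)[C:4]#[N:5]>>CN(C)[c:4]1[nH:9][n:2][cH:8][n:5]1` from the reacting atoms outward. C8 is the end carbon of `[CH:8]#[N+:2][NH-:9]` and carries one hydrogen. N2, in the middle of that chain, carries no substituent and has the formal plus charge. N9, at the other end, carries one hydrogen and the formal minus charge. In `CN(C)[C:4]#[N:5]`, C4 carries the dimethylamino group, joined through its nitrogen, and N5 is the bare end of the cyano group.

As drawn, from left to right, this step is a 1,3-dipolar cycloaddition of a nitrile imine to a nitrile.

The three-atom unit is C8, N2 and N9; the two-atom unit is C4 and N5. The labels pair the ends crosswise: C8-N5 forms, and N9-C4 forms. These are the two new bonds of the step. Nothing leaves, and each hydrogen stays on the atom that carried it in the reactant. C8-N2 is drawn as a triple bond in the first reactant, and N5-C4 is drawn as a triple bond in the second. With the product drawn in localised bonds, each of these two is a double bond. N2 and N9 remain neighbours. The formal charges on N2 and N9 are gone from the drawn product. What is new in `CN(C)[c:4]1[n:5][cH:8][n:2][nH:9]1` is a ring of five atoms, three nitrogens and two carbons, with the dimethylamino group on C4 and a hydrogen on each of C8 and N9. At the saddle point the reacting atoms form a ring of five atoms.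

The geometries come from B3LYP-D3(BJ)/def2-SVP; the barriers, electronic energies in the gas phase, count from the separated molecules.

Between M06-2X/def2-TZVP and ωB97M-V/def2-TZVP this step's barrier moves by -1.2 kcal/mol: from 7.1 kcal/mol to 5.9 kcal/mol.

Eight of ten of the 32 steps of its class computed alike show a move between -2.3 kcal/mol and -1.3 kcal/mol, with a median of -1.9 kcal/mol: this step lies over the upper end of that span.

A next step of this class computed alike: its barrier at M06-2X/def2-TZVP plus the class's median, give or take 0.6 kcal/mol, is what to expect at ωB97M-V/def2-TZVP: it held in eight of ten or more of these steps.

On this step itself 7.1 kcal/mol with the median added gives 5.2 kcal/mol, 0.7 kcal/mol from the 5.9 kcal/mol at ωB97M-V/def2-TZVP: outside that allowance; without the median added the miss is 1.2 kcal/mol; this step is one of the 32 steps counted.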